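What did the forecaster have in front of it, and what was missing? It had the two drawn structures, `C=[C:4](O)[C:8](=C)[C:2](N)=[O:1]` and `C=[C:4](O)[O:1][C:2](N)=[C:8]=C`, the list of bonds that change, and the method to be used. It had no energy, no geometry and no frequency.

The drawings alone say this much. C4 carries a hydroxyl group and a terminal methylene. In the reactant it is bonded to C8, and C8 is bonded to the amide carbon C2, which carries O1. In the product C4 sits on O1. The C4-O1 bond forms and the C4-C8 bond breaks. C2-C8 rises to a double bond, and C2-O1 drops to a single bond. The reacting atoms C4, C8, C2 and O1 make a ring of four atoms at the transition state.

From there the forecaster reasoned that a carbon shifting across so small a ring has no favourable orbital pathway. It reasoned that overlap of C4 with both termini at once would be poor, so the barrier should lie above the range of allowed pericyclic steps. The hydroxyl oxygen on C4 and the amide nitrogen were expected to soften that cost somewhat. The product was expected to lie above the reactant in energy, since the forecaster thought that an allene gives up the conjugation of the starting amide. For such a step the forecaster pictured a late transition state, with C4-C8 expected to be well stretched and C4-O1 expected to be substantially made.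

What has to be known first is whether the stationary point is a true saddle. The frequency analysis returns a single imaginary frequency of 480i cm-1. Which of the two bonds moves in that mode? C4-C8 makes up 83% of the stretching of the two forming and breaking bonds in the imaginary mode.

How close has the oxygen come to the migrating carbon? The optimised saddle point has a C4-O1 distance of 1.54 Å at the transition state, to be set beside a C4-O1 distance of 1.36 Å at the product end of the path. On this distance, the blind forecast of 1.85 Å for C4-O1 at the transition state is 0.31 Å longer than the calculated value.

How far has the carbon-carbon bond opened? The path starts with a C4-C8 distance of 1.48 Å at the reactant end of the path and reaches a C4-C8 distance of 1.91 Å at the transition state. The forecast of 2.15 Å for C4-C8 is 0.24 Å longer than the calculated value.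

Lengths do not tell how much bonding is left, and for that a definition is needed: the charges are IAO charges and the bond orders are of Wiberg's kind, in the IAO basis, at B3LYP-D3(BJ)/def2-SVP. With it, the saddle point shows C4-O1 with a bond order of 0.72 at the transition state and C4-C8 with a bond order of 0.49. The two bonds that only change their order appear as C2-C8 with a bond order of 1.26 and C2-O1 with a bond order of 1.20. Counted as progress, C4-O1 has made 72% of its change in bond order, while C4-C8 has made 52% of its change in bond order. On average the two forming and breaking bonds stand at 62% of their change in bond order. As to where the saddle point lies on the path, the blind forecast that the transition state would be late holds: the transition state is late.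

Does charge move with the migrating carbon? The analysis puts 0.23 e on C4 at the reactant end of the path and 0.38 e on C4 at the transition state. For the carbon it leaves, the values are -0.04 e on C8 at the reactant end of the path and -0.18 e on C8 at the transition state.

Only now the energies, and they need a convention: the level is ωB97M-V/def2-TZVP//B3LYP-D3(BJ)/def2-SVP in the gas phase and the energies are given in electronic energy, unless something else is named; a barrier is counted from the minimum at the reactant end of the path. Where does the product end sit? The two minima are separated by a reaction energy in electronic energy between the minima at the two ends of the path at ωB97M-V/def2-TZVP//B3LYP-D3(BJ)/def2-SVP in the gas phase that comes to 47.2 kcal/mol. How high is the saddle point, and does the answer depend on the functional? The geometry method itself yields a barrier of 82.6 kcal/mol in electronic energy above the minimum at the reactant end of the path at B3LYP-D3(BJ)/def2-SVP in the gas phase. A second functional returns a barrier of 85.2 kcal/mol in electronic energy above the minimum at the reactant end of the path at M06-2X/def2-TZVP//B3LYP-D3(BJ)/def2-SVP in the gas phase. The reference method arrives at a barrier of 85.5 kcal/mol in electronic energy above the minimum at the reactant end of the path at ωB97M-V/def2-TZVP//B3LYP-D3(BJ)/def2-SVP in the gas phase. Against that number, the blind forecast of 52.0 kcal/mol for the barrier in electronic energy above the minimum at the reactant end of the path at ωB97M-V/def2-TZVP//B3LYP-D3(BJ)/def2-SVP in the gas phase lies 33.5 kcal/mol under the calculated value.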